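Notes on this one, so I can rebuild it later. Start with the drawing: `C1CC(/[CH:9]=[CH:3]/[O:1][CH2:4][CH:2]=[CH2:8])C1`. C9 carries a cyclobutyl ring, a ring of four carbons, plus one hydrogen. C9 is double-bonded to C3, and C3 carries the oxygen O1. On the far side of O1 sits the methylene C4, then C2, then the terminal methylene C8. Only hydrogens sit on C3, C4, C2 and C8, so the ring on C9 is the one substituent on the chain.

Now the bonds. C9-C8 forms and O1-C4 breaks. C3-O1 rises to a double bond, C4-C2 rises to a double bond, C9-C3 drops to a single bond, and C2-C8 drops to a single bond. Written out whole: `C1CC(/[CH:9]=[CH:3]/[O:1][CH2:4][CH:2]=[CH2:8])C1>>C1CC([C@H:9]([CH2:8][CH:2]=[CH2:4])[CH:3]=[O:1])C1`. C9 ends up with four different groups on it: the hydrogen, the ring, the aldehyde carbon C3 and the allyl arm through C8. It is a stereocentre, so the product has two enantiomers.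

Here is the fork. Both paths make and break exactly these bonds, and in each the reacting atoms form a ring of six atoms at the transition state. The paths go by the name of that ring's shape: boat, leading to `[CH2:4]=[CH:2][CH2:8][C@H:9]([CH:3]=[O:1])C1CCC1`, and chair, leading to `[CH2:4]=[CH:2][CH2:8][C@@H:9]([CH:3]=[O:1])C1CCC1`. The two products as drawn are mirror images, and the hand shown at C9 is arbitrary: the reactant is achiral, so each path gives both enantiomers.

The forecaster reasoned that the chair staggers the two three-atom halves and that the boat eclipses them. The forecaster expected that the boat would be the higher-energy shape. It reasoned that the ring on C9 would stay clear of the allyl part in the chair. That ring was expected to add a repulsive contact in the boat. The forecaster expected that the chair path would have the lower barrier. The forecaster expected a gap of the usual open-chain size enlarged slightly by the ring on C9.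

Unless something else is named, an energy here is an electronic energy at ωB97M-V/def2-TZVP on geometries from B3LYP-D3(BJ)/def2-SVP in the gas phase, and a barrier is counted from the reactant at its lowest located minimum. The blind forecast that the chair path would have the lower barrier holds: the barrier in electronic energy above the reactant at its lowest located minimum at ωB97M-V/def2-TZVP//B3LYP-D3(BJ)/def2-SVP in the gas phase on the boat path, 36.9 kcal/mol, is higher than that on the chair path, 31.7 kcal/mol. For the size of that gap, the blind forecast of 5.0 kcal/mol for the gap by which the chair path would lie below the other, both barriers taken in electronic energy above the reactant at its lowest located minimum at ωB97M-V/def2-TZVP//B3LYP-D3(BJ)/def2-SVP in the gas phase, came out 0.2 kcal/mol too small, which counts as a hit.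

Side by side, the chair path is favoured over the boat path, of the paths computed: the barrier in electronic energy above the reactant at its lowest located minimum at ωB97M-V/def2-TZVP//B3LYP-D3(BJ)/def2-SVP in the gas phase of the chair path lies 5.2 kcal/mol below that of the boat path. Over on the product side, the reaction energy in electronic energy between the separate, relaxed molecules of the two sides at ωB97M-V/def2-TZVP//B3LYP-D3(BJ)/def2-SVP in the gas phase on the boat path, -17.5 kcal/mol, and that on the chair path, -17.6 kcal/mol, are about the same. The small gap between these enantiomers can only come from the conformers computed.

Next, what the two transition states look like. Bond orders are Wiberg bond orders in the IAO basis, at B3LYP-D3(BJ)/def2-SVP. The boat saddle point has C9-C8 at 2.45 Å and O1-C4 at 2.00 Å at the boat transition state. O1-C4 is further along than C9-C8 at the boat transition state. Turning to the chair, the optimised structure has C9-C8 at 2.36 Å and O1-C4 at 1.93 Å at the chair transition state. At the chair transition state, C9-C8 is less advanced than O1-C4.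

How far have the forming and breaking bonds come? The mean share of their change in bond order that the two forming and breaking bonds have made at the boat transition state, 44%, and that at the chair transition state, 42%, are about the same. And how evenly do they move? The synchronicity at the boat transition state, 0.62, is smaller than that at the chair transition state, 0.72. Where do the saddle points sit along the path? The transition state is central in both paths.

For the barriers at the geometry's own level, the barrier in electronic energy above the reactant at its lowest located minimum at B3LYP-D3(BJ)/def2-SVP in the gas phase on the boat path, 30.1 kcal/mol, is higher than that on the chair path, 26.3 kcal/mol.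

Does the barrier go along with the C9-C8 distance at the transition state?

In this pair the lower barrier in electronic energy above the reactant at its lowest located minimum at ωB97M-V/def2-TZVP//B3LYP-D3(BJ)/def2-SVP in the gas phase goes with the shorter C9-C8 distance at the transition state.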